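Let us begin with what our forecaster has in front of it: the two structures, the bonds that change, the level and the medium. It has no number from the calculation, and neither do we yet, so we draw the step on the board first. The reaction is `C/[CH:5]=[C:7](/C)[C:1]1=N[C:6]1(C)C>>C[CH:5]1[C:7](C)=[C:1]=N[C:6]1(C)C`.

Let us read the left side. There is a three-membered ring of C1, nitrogen and C6, with a double bond between C1 and nitrogen. C6 carries two methyl groups. C1 carries a chain through C7, which has a methyl group and a double bond to C5, and C5 has a methyl group of its own. On the right side we count a five-membered ring of C5, C7, C1, nitrogen and C6, with C1 standing between two double bonds. So C6-C5 forms and C6-C1 breaks, while C1-C7 rises to a double bond and C7-C5 drops to a single bond.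

Now we follow the forecaster from these drawings. The forecaster reasoned that C6 migrates across the three carbons C1, C7 and C5. The forecaster thought that the two methyl groups on C6 would help the breaking bond, and that opening the three-membered ring would push the same way. The forecaster argued that the linear unit around C1 must bend inside the five-membered ring, so the step should be endothermic. It concluded that the transition state should lie late, with the new C6-C5 bond shorter than the dying C6-C1 bond. The forecaster reasoned that a saturated carbon shifting across an allyl unit lacks a good anionic or cationic driving force, so the shift should need heating. The forecaster guessed one value for the barrier and one for each of the two lengths.

Time to bring in the calculation, starting with the energies: barriers are counted from the minimum at the reactant end of the path; unless something else is named they are given in electronic energy, in the gas phase, at B3LYP-D3(BJ)/def2-SVP. For the whole step we have a reaction energy in electronic energy between the minima at the two ends of the path at B3LYP-D3(BJ)/def2-SVP in the gas phase that comes to 39.3 kcal/mol. The climb to the saddle point comes out as a barrier of 69.3 kcal/mol in electronic energy above the minimum at the reactant end of the path at B3LYP-D3(BJ)/def2-SVP in the gas phase. The blind forecast of 40.0 kcal/mol for the barrier in electronic energy above the minimum at the reactant end of the path at B3LYP-D3(BJ)/def2-SVP in the gas phase was 29.3 kcal/mol too low.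

Next we go to the geometry, where the reacting atoms form a ring of four atoms at the transition state. The five-membered ring of the product has C6-C5 at 1.63 Å at the product end of the path. The optimised saddle point has C6-C5 at 2.32 Å at the transition state. The forecast of 2.20 Å for C6-C5 was 0.12 Å too short, which counts as a hit.

Let us turn to the bond in the three-membered ring. The reactant has C6-C1 at 1.46 Å at the reactant end of the path. The saddle-point structure has C6-C1 at 1.66 Å at the transition state. The forecast of 2.30 Å for C6-C1 was 0.64 Å too long.

Before we ask how far the bonds have come, we fix our terms: by bond order is meant the Wiberg bond order in the IAO basis, by charge the IAO charge. We write the charges on the board in pairs, atom by atom. For the migrating carbon we have C6 with a charge of 0.11 e at the reactant end of the path and C6 with a charge of 0.18 e at the transition state. The carbon it leaves shows C1 with a charge of 0.13 e at the reactant end of the path and C1 with a charge of 0.19 e at the transition state. The carbon it goes to shows C5 with a charge of -0.10 e at the reactant end of the path and C5 with a charge of -0.01 e at the transition state.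

Now for the bonds themselves. The saddle point has C6-C5 with a bond order of 0.33 and C6-C1 with a bond order of 0.55. Along the chain we find C1-C7 with a bond order of 1.48 and C7-C5 with a bond order of 1.09. In terms of progress, C6-C5 stands at 36% of its change in bond order. For the other bond on C6, C6-C1 stands at 44% of its change in bond order. On average the two forming and breaking bonds stand at 40% of their change in bond order. The blind forecast that the transition state would be late does not hold: the saddle point is central.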